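Given `Fc1ccc(/[N:7]=[CH:8]/[O:6][c:3]2ccccc2)cc1>>Fc1ccc([N:7]([CH:8]=[O:6])[c:3]2ccccc2)cc1`, where on its path does the saddle point of this step lie, and where does that place it among steps of its kind?

Let us begin with the left-hand structure and go round the reacting atoms one at a time. C3 is a ring carbon of a phenyl group. O6 is the only substituent on that ring, and the other ring positions bear only hydrogen. O6 has two single bonds, one to C3 and one to C8. C8 is the carbon between O6 and N7: it bears one hydrogen, a single bond to O6 and a double bond to N7, and no carbon group sits on it. N7 bears no hydrogen. Besides C8, its one neighbour is a second aryl ring, and that ring has a fluorine para to N7. The reactant `Fc1ccc(/N=C/Oc2ccccc2)cc1` is therefore an aryl imidate with a different aryl ring at each end of the chain.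

The step drawn here, read from left to right, is a Chapman rearrangement.

Now compare the two sides atom by atom. On the right, `[O:6]=[CH:8][N:7]([c:3]1ccccc1)c1ccc(F)cc1` has N7 bonded to three groups: the fluorine-bearing ring, the phenyl ring through C3, and C8. C8 still carries its hydrogen and now has a double bond to O6, and O6 has parted with its phenyl group. This product is a formamide with two aryl groups on its nitrogen.

Four bonds change in the same step, and each can be read straight from the drawings. C3-N7 forms. C3-O6 breaks. O6-C8 rises to a double bond. C8-N7 drops to a single bond.

In the reactant the four reacting atoms run as a chain, in the order C3, O6, C8, N7, and the phenyl group moves from the oxygen near one end of that chain to the nitrogen at the other end. Two of the changing bonds, C3-N7 and C3-O6, meet at C3, and the other two meet at C8. The bond from N7 to the fluorine-bearing ring stays as drawn on both sides, and so does the bond from C8 to its hydrogen.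

Energies are electronic, at B3LYP-D3(BJ)/def2-SVP in the gas phase, counted from the minimum at the reactant end of the path; how far a bond has come means the share made of its change in Wiberg bond order between the path's two ends.

44.8 kcal/mol up to the saddle point, -17.6 kcal/mol from end to end of the path.

At the saddle point C3-N7 measures 1.92 Å (bond order 0.46) and C3-O6 measures 1.81 Å (bond order 0.50).

47%: so far, on the mean, the two forming and breaking bonds have come at the saddle point; over 111 steps of the class, computed alike, the median is 46%, and the middle eight tenths run from 45% to 47%: this step lies at the upper edge of that span, within a point of its end.

Up to a reaction energy of -18.7 kcal/mol, their median, these steps make up the more downhill half, with saddle points at a median of 46%; the other half at 46%: within a point of each other: in this class the two halves do not part; this step is of the less downhill half.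

Beside two other classes computed alike, from the most downhill on, each with its median reaction energy and the median of how far the bonds have come at its saddle points: 176 steps of the kind an epoxidation of an alkene by a peracid (the Prilezhaev reaction): -53.6 kcal/mol, 27%; this step's own class, 111 steps: -18.7 kcal/mol, 46%; 82 steps of the kind a loss of dihydrogen from a cyclohexa-1,4-diene to an arene: -2.6 kcal/mol, 48%.

Eight of ten or more of the steps of this step's class keep within one point of its median; allow for as much on a next step of the class.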